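The ring in which the bonds change appears at the saddle point of `C/[CH:4]=[CH:3]/[CH2:9][B-:7](F)(F)[N+:2](C1CC1)=[CH2:8]>>C[C@H:4]([CH2:8][N:2](C1CC1)[B:7](F)F)[CH:3]=[CH2:9]`: there the reacting atoms C4, C3, C9, B7, N2 and C8 form a ring of six, a chair. In the reactant, B7 carries two fluorines and the methylene carbon C9, and it is joined to N2. N2 bears a cyclopropyl group and a double bond to the methylene carbon C8, with a formal positive charge on N2 and a formal negative charge on B7. C9 is joined to C3, and C3 is double-bonded to C4, which carries a methyl group. Reading the drawing from left to right, C4-C8 forms and C9-B7 breaks. C3-C9 rises to a double bond, while C4-C3 and N2-C8 each drop to a single bond. The step drawn here, read from left to right, is a transfer of the allyl group from boron to the imine carbon within the adduct of an allylborane with an imine, over a ring of six, giving an aminoborane.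

The saddle point and the minima on both sides were optimised at B3LYP-D3(BJ)/def2-SVP, and each other level in this paragraph is a single point on those structures. How high is the barrier of this step, what reaction energy goes with it, and how far do these numbers differ from level to level? Unless something else is named, barriers are counted from the reactant at its lowest located minimum and given in electronic energy, in the gas phase, at B3LYP-D3(BJ)/def2-SVP. For this step the calculation gives a 6.6 kcal/mol barrier at B3LYP-D3(BJ)/def2-SVP in the gas phase, in electronic energy, above the reactant at its lowest located minimum. Across the whole step stands a -23.2 kcal/mol reaction energy at B3LYP-D3(BJ)/def2-SVP in the gas phase, in electronic energy, between the reactant and the product, each at its lowest located minimum.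

Three levels now share a functional and differ in basis set. The first of them brings a 7.1 kcal/mol barrier at M06-2X/6-31G(d)//B3LYP-D3(BJ)/def2-SVP in the gas phase, in electronic energy, above the reactant at its lowest located minimum. With it comes a -26.1 kcal/mol reaction energy at M06-2X/6-31G(d)//B3LYP-D3(BJ)/def2-SVP in the gas phase, in electronic energy, between the reactant and the product, each at its lowest located minimum. Set against B3LYP-D3(BJ)/def2-SVP, M06-2X/6-31G(d)//B3LYP-D3(BJ)/def2-SVP moves the barrier, counted from the reactant at its lowest located minimum, by 0.5 kcal/mol: the two values count as about the same; both barriers are in electronic energy in the gas phase. The second of the three brings an 8.4 kcal/mol barrier at M06-2X/6-311+G(d,p)//B3LYP-D3(BJ)/def2-SVP in the gas phase, in electronic energy, above the reactant at its lowest located minimum. Its partner for the whole step is a -24.6 kcal/mol reaction energy at M06-2X/6-311+G(d,p)//B3LYP-D3(BJ)/def2-SVP in the gas phase, in electronic energy, between the reactant and the product, each at its lowest located minimum. Set against B3LYP-D3(BJ)/def2-SVP, M06-2X/6-311+G(d,p)//B3LYP-D3(BJ)/def2-SVP raises the barrier, counted from the reactant at its lowest located minimum, by 1.8 kcal/mol; both barriers are in electronic energy in the gas phase. The third yields an 8.6 kcal/mol barrier at M06-2X/def2-TZVP//B3LYP-D3(BJ)/def2-SVP in the gas phase, in electronic energy, above the reactant at its lowest located minimum. Beside it stands a -25.5 kcal/mol reaction energy at M06-2X/def2-TZVP//B3LYP-D3(BJ)/def2-SVP in the gas phase, in electronic energy, between the reactant and the product, each at its lowest located minimum. Set against B3LYP-D3(BJ)/def2-SVP, M06-2X/def2-TZVP//B3LYP-D3(BJ)/def2-SVP raises the barrier, counted from the reactant at its lowest located minimum, by 2.0 kcal/mol; both barriers are in electronic energy in the gas phase.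

Two remaining levels carry other functionals. The first of this pair yields a 9.4 kcal/mol barrier at ωB97X-D/6-311+G(d,p)//B3LYP-D3(BJ)/def2-SVP in the gas phase, in electronic energy, above the reactant at its lowest located minimum. For the whole step it has a -25.0 kcal/mol reaction energy at ωB97X-D/6-311+G(d,p)//B3LYP-D3(BJ)/def2-SVP in the gas phase, in electronic energy, between the reactant and the product, each at its lowest located minimum. Set against B3LYP-D3(BJ)/def2-SVP, ωB97X-D/6-311+G(d,p)//B3LYP-D3(BJ)/def2-SVP raises the barrier, counted from the reactant at its lowest located minimum, by 2.8 kcal/mol; both barriers are in electronic energy in the gas phase. The last single point brings a 4.5 kcal/mol barrier at PBE0-D3(BJ)/def2-SVP//B3LYP-D3(BJ)/def2-SVP in the gas phase, in electronic energy, above the reactant at its lowest located minimum. With it comes a -24.6 kcal/mol reaction energy at PBE0-D3(BJ)/def2-SVP//B3LYP-D3(BJ)/def2-SVP in the gas phase, in electronic energy, between the reactant and the product, each at its lowest located minimum. Set against B3LYP-D3(BJ)/def2-SVP, PBE0-D3(BJ)/def2-SVP//B3LYP-D3(BJ)/def2-SVP lowers the barrier, counted from the reactant at its lowest located minimum, by 2.1 kcal/mol; both barriers are in electronic energy in the gas phase.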